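What sits on the reacting atoms in `C[Si](C)(C)O[C:1]1=[CH:6][CH:7]=[CH:9]C1.N#C[C:4]#[CH:8]>>C[Si](C)(C)O[C@:1]12C[C@H:9]([CH:7]=[CH:6]1)[C:4](C#N)=[CH:8]2`? C1 carries a trimethylsilyloxy group and C6, C7 and C9 carry hydrogen, while C1 and C9 are both joined to the ring's methylene carbon. On the alkyne, C4 carries the cyano group and C8 carries hydrogen. Two bonds form, C1-C8 and C9-C4. C6-C7 rises to a double bond, C1-C6 drops to a single bond, C7-C9 drops to a single bond, and C4-C8 drops from a triple to a double bond.

The step drawn here, read from left to right, is a Diels-Alder reaction with an alkyne as the dienophile.

What barrier could be defended from these structures alone? One would expect the silyloxy group to act as a donor and the cyano group to withdraw, with charge transfer stabilising the saddle point. The forecaster reasoned that a diene locked in its ring would pay no conformational penalty. It expected the bending of the linear alkyne to cost something, but it judged that the cyano group would compensate. And the energy released? The forecaster reasoned that two new single bonds would replace two pi bonds. An alkyne should release somewhat more than an alkene, and the bicyclic framework should take a part of that back.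

Any energy needs a frame, namely the setting, unless another is named: electronic energy, ωB97M-V/def2-TZVP//B3LYP-D3(BJ)/def2-SVP, the gas phase, with a barrier measured from the separated molecules. The calculation finds a 14.8 kcal/mol barrier in electronic energy above the separated molecules at ωB97M-V/def2-TZVP//B3LYP-D3(BJ)/def2-SVP in the gas phase. The blind forecast of 13.0 kcal/mol for the barrier in electronic energy above the separated molecules at ωB97M-V/def2-TZVP//B3LYP-D3(BJ)/def2-SVP in the gas phase came out 1.8 kcal/mol too low, which counts as a hit.

Is that the only quantity a careful reader needs? Next to it stands a 16.0 kcal/mol barrier in electronic energy with zero-point energy above the separated molecules at ωB97M-V/def2-TZVP//B3LYP-D3(BJ)/def2-SVP in the gas phase. Enthalpy comes with a 15.2 kcal/mol barrier in enthalpy above the separated molecules at ωB97M-V/def2-TZVP//B3LYP-D3(BJ)/def2-SVP in the gas phase. The free energy of activation is the free energy of the saddle point minus that of the starting molecules, and it is the quantity that enters a rate constant. What does it come to? The harmonic treatment yields a 28.1 kcal/mol barrier in free energy (harmonic, 1 atm) above the separated molecules at ωB97M-V/def2-TZVP//B3LYP-D3(BJ)/def2-SVP in the gas phase. And with the low modes treated apart? The answer is a 28.2 kcal/mol barrier in free energy (low modes after Grimme, 1 atm) above the separated molecules at ωB97M-V/def2-TZVP//B3LYP-D3(BJ)/def2-SVP in the gas phase. Does the standard state matter? The harmonic route yields a 26.2 kcal/mol barrier in free energy (harmonic, 1 M) above the separated molecules at ωB97M-V/def2-TZVP//B3LYP-D3(BJ)/def2-SVP in the gas phase, and the other route yields a 26.4 kcal/mol barrier in free energy (low modes after Grimme, 1 M) above the separated molecules at ωB97M-V/def2-TZVP//B3LYP-D3(BJ)/def2-SVP in the gas phase.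

What happens when the method changes and the structures stay? On the geometries optimised at B3LYP-D3(BJ)/def2-SVP, the saddle point's and those of the minima on both sides, the barrier in electronic energy above the separated molecules in the gas phase comes to 9.5 kcal/mol at B3LYP-D3(BJ)/def2-SVP, 7.9 kcal/mol at B3LYP-D3(BJ)/6-31G(d), 12.2 kcal/mol at B3LYP-D3(BJ)/def2-TZVP, 13.7 kcal/mol at ωB97X-D/def2-SVP and 14.8 kcal/mol at ωB97M-V/def2-TZVP. Taken one at a time, with B3LYP-D3(BJ)/def2-SVP as the reference, B3LYP-D3(BJ)/6-31G(d)//B3LYP-D3(BJ)/def2-SVP gives a barrier, counted from the separated molecules, that is 1.6 kcal/mol lower, in electronic energy in the gas phase. Next, with B3LYP-D3(BJ)/def2-SVP as the reference, B3LYP-D3(BJ)/def2-TZVP//B3LYP-D3(BJ)/def2-SVP gives a barrier, counted from the separated molecules, that is 2.7 kcal/mol higher, in electronic energy in the gas phase. The last comparison runs the same way: with B3LYP-D3(BJ)/def2-SVP as the reference, ωB97X-D/def2-SVP//B3LYP-D3(BJ)/def2-SVP gives a barrier, counted from the separated molecules, that is 4.2 kcal/mol higher, in electronic energy in the gas phase.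

Does a surrounding medium alter the count? The barrier, counted from the separated molecules, moves by 0.5 kcal/mol on the way from the gas phase into a conductor-like polarizable continuum model of acetonitrile, at B3LYP-D3(BJ)/def2-SVP, in electronic energy: the two values count as about the same; the barrier, counted from the separated molecules, moves by 0.7 kcal/mol on the way from the gas phase into the SMD (solvation model based on density) continuum model of acetonitrile, at B3LYP-D3(BJ)/def2-SVP, in electronic energy: the two values count as about the same. The barrier, counted from the separated molecules, moves by 0.2 kcal/mol on the way from the gas phase into a conductor-like polarizable continuum model of toluene, at B3LYP-D3(BJ)/def2-SVP, in electronic energy: the two values count as about the same; the barrier, counted from the separated molecules, moves by 0.0 kcal/mol on the way from the gas phase into the SMD (solvation model based on density) continuum model of toluene, at B3LYP-D3(BJ)/def2-SVP, in electronic energy: the two values count as about the same.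

Where does the step lead? The path ends with a reaction energy that comes to -31.0 kcal/mol in electronic energy between the minima at the two ends of the path at B3LYP-D3(BJ)/def2-SVP in the gas phase. The calculation also has a reaction energy that comes to -35.8 kcal/mol in electronic energy between the minima at the two ends of the path at ωB97M-V/def2-TZVP//B3LYP-D3(BJ)/def2-SVP in the gas phase. Beside it stands a reaction energy that comes to -38.8 kcal/mol in electronic energy between the separate, relaxed molecules of the two sides at ωB97M-V/def2-TZVP//B3LYP-D3(BJ)/def2-SVP in the gas phase. The blind forecast of -40.0 kcal/mol for the reaction energy in electronic energy between the separate, relaxed molecules of the two sides at ωB97M-V/def2-TZVP//B3LYP-D3(BJ)/def2-SVP in the gas phase came out 1.2 kcal/mol too low, which counts as a hit.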